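Exam question: in `[CH3:4][OH:9].COC(=O)C[N:1]=[CH2:8]>>[CH2:4]=[O:9].COC(=O)C[NH:1][CH3:8]`, which bonds change between which atoms, and what does the saddle point of this step give for its barrier?

In the alcohol `[CH3:4][OH:9]`, C4 is a methyl carbon bearing three hydrogens, H4 among them, and O9 is a hydroxyl oxygen bearing H9. In the imine `[CH2:8]=[N:1]CC(=O)OC`, C8 is a methylene end doubly bonded to N1, and N1 bears a methylene group that joins it to the methyl ester group. The step drawn here, read from left to right, is an uncatalysed transfer of two hydrogens from an alcohol to an imine.

Two molecules stand on the left and two on the right, and all four are drawn uncharged. Six atoms take part: C4, O9, H4 and H9 of the alcohol, C8 and N1 of the imine. H4-C4 breaks and H4-C8 forms: this hydrogen is bonded to carbon on both sides, to C4 on the left and to C8 on the right. O9-H9 breaks and H9-N1 forms: this hydrogen is bonded to oxygen on the left and to nitrogen on the right. Two bonds to hydrogen thus break and two form. Between the heavy atoms, C4-O9 rises to a double bond and C8-N1 drops to a single bond. No bond between a heavy atom of the alcohol and a heavy atom of the imine is drawn on either side. The two other hydrogens on C4 take no part, and neither do the methylene group on N1 and the ester group.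

New in the products: `[CH2:4]=[O:9]` is formaldehyde, with a carbon-oxygen double bond, and `[CH3:8][NH:1]CC(=O)OC` is a secondary amine, in which C8 is a methyl carbon and N1 bears the former H9.

Counted from the separated molecules; in this class two molecules meet at the saddle point; all at B3LYP-D3(BJ)/def2-SVP in the gas phase, the geometries and harmonic frequencies too. The energy that vibrations keep at absolute zero, the zero-point energy, differs between starting point and saddle point: that difference is added. The barrier goes from 15.2 kcal/mol in electronic energy to 14.2 kcal/mol with zero-point energy: by -1.0 kcal/mol. Over 76 counted reactions of the class: a median of -1.3 kcal/mol, -2.0 kcal/mol to -0.7 kcal/mol for four in five. Taking 1.3 kcal/mol off the electronic barrier of each of these reactions gave the one with zero-point energy to within 0.7 kcal/mol in at least four cases in five: the margin to keep. Here: 15.2 kcal/mol less 1.3 kcal/mol leaves 13.9 kcal/mol, against 14.2 kcal/mol computed: 0.3 kcal/mol apart, inside the margin. B3LYP-D3(BJ)/def2-SVP puts this step's electronic barrier too low: on the same geometries ωB97M-V/def2-TZVP gives 27.5 kcal/mol.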